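The forecaster could see the two drawn structures, the list of bonds that change, and the method to be used. It could see no energy, no distance and no charge. The starting material is `[H]/[N:5]=[N:8]/C(N)=[C:2](/O)[NH:7]C`, a neutral chain in which the methylamino nitrogen N7 sits on the hydroxyl-bearing carbon C2, and C2 is joined through the amino-bearing carbon to the diazene nitrogen N8. The product is `[H]/[O+]=[C-:2]/C(=[NH2+])[N:8]([NH-:5])[NH:7]C`, drawn with four formal charges. On paper, N7-C2 breaks and N7-N8 forms, so N7 moves from carbon to nitrogen across the carbon in between. The reacting atoms close a ring of four at the transition state.

The forecaster reasoned that a product with several localized charges on neighbouring atoms would lie high above a neutral starting material in the gas phase. It expected the step to be strongly uphill, and it expected a transition state that would look like the product. The forecaster argued that the approach of N7 should push the diazene double-bond electrons onto N5, and it thought that this shift would add to the cost. In the forecaster's view the hydroxyl group could give a carbanion at C2 no support, which is probably mistaken, since the drawn carbanion is a resonance form of a carbene that the oxygen stabilizes. It thought that the amino group would help only by taking up positive charge. On the geometry, the forecaster expected the old bond from N7 to carbon to be stretched to the point of being essentially gone. It expected the new bond between the two nitrogens to be only somewhat stretched beyond its final single-bond value.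

Now to the geometry that the calculation gives. At the saddle point it finds 1.48 Å for N7-N8 and 2.11 Å for N7-C2 at the transition state. For reference, the calculation has N7-C2 measuring 1.38 Å at the reactant end of the path, and for the new bond it has N7-N8 measuring 1.41 Å at the product end of the path. A word on definitions: the bond orders are of Wiberg's kind, in the IAO basis and the charges are IAO charges. By that count, N7-N8 has made 85% of its change in bond order at the transition state, and N7-C2 has made 70% of its change in bond order. The diazene link is also touched, with a bond order of 1.20 for N8-N5. The charge on the carbon that N7 leaves goes from 0.28 e on C2 at the reactant end of the path to -0.08 e on C2 at the transition state. As for the course of the path, the path has a single stage.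

Then the energies, for which barriers are counted from the minimum at the reactant end of the path; unless something else is named they are given in electronic energy, in the gas phase, at B3LYP-D3(BJ)/def2-SVP. The calculation gives a 90.0 kcal/mol barrier in electronic energy above the minimum at the reactant end of the path at B3LYP-D3(BJ)/def2-SVP in the gas phase. Across the whole step it gives a reaction energy of 71.9 kcal/mol in electronic energy between the minima at the two ends of the path at B3LYP-D3(BJ)/def2-SVP in the gas phase.

That leaves the guesses, one at a time. On the height of the climb: the blind forecast of 58.0 kcal/mol for the barrier in electronic energy above the minimum at the reactant end of the path at B3LYP-D3(BJ)/def2-SVP in the gas phase came out 32.0 kcal/mol too low. On where the saddle point sits along the path: the blind forecast that the transition state would be late holds: this is a late transition state. On the new bond: the blind forecast of 1.70 Å for N7-N8 at the transition state came out 0.22 Å too long. On the bond being given up: the forecast of 2.10 Å for N7-C2 came out 0.01 Å too short, which counts as a hit.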